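A: On seeing the structures, the forecaster thought of a hydrogen moving from one ring carbon to its neighbour. The starting ring is `Cc1cc(N)co1`, with labels `Cc1c[c:8](N)[cH:4][o:2]1`.

B: Which hydrogen, and where does it go?

A: H4 stands on C4, the ring carbon bonded to the ring oxygen O2. Next to C4 is C8, the carbon that bears the amino group. C4-H4 breaks and C8-H4 forms. The drawn result is `CC1=C[C@H:8](N)[C-:4]=[O+:2]1`, where C4 carries a formal negative charge and O2 a formal positive one.

B: So three atoms make up the reacting ring, with H4 across the C8-C4 link. What did the forecaster make of the cost?

A: The forecaster reasoned that the shift would take away the special stability of the conjugated five-membered ring. It reasoned that C8 would become a saturated carbon, and that C4 would be left as a divalent carbon with a lone pair. In the forecaster's view the only real help for that carbon would come from the lone pair of the oxygen beside it. The forecaster thought that the amino group on a saturated carbon could offer nothing much to the ring.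

B: And from there to the transition state?

A: The forecaster concluded that the product would lie high above the reactant, so the transition state should stand close to the product side. It expected H4 to be closer to C8 than to C4 at that point. The forecaster argued that a shift of this kind would carry an intrinsic cost of its own, since the hydrogen should overlap poorly with both carbons on the way. It expected that cost to come on top of the energy of the product, and guessed the barrier on that footing.

B: Then the geometry. Where does H4 start, and where is it at the saddle point?

A: The calculation gives C4-H4 measuring 1.09 Å at the reactant end of the path. At the top of the path it gives 1.21 Å for C8-H4 and 1.54 Å for C4-H4 at the transition state. On the far side it gives C8-H4 measuring 1.13 Å at the product end of the path.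

B: How far have the two bonds to H4 changed in terms of bond order?

A: A word on definitions: the charges are IAO charges and the bond orders are of Wiberg's kind, in the IAO basis, at B3LYP-D3(BJ)/def2-SVP. By the calculation, C8-H4 has covered 72% of the way to its product bond order at the transition state, and C4-H4 has covered 76% of the way to its product bond order. The calculation also finds that along the path the bonds change in one stage.

B: What about the two ring bonds at C4?

A: The calculation gives C8-C4 with a bond order of 1.14 at the transition state and C4-O2 with a bond order of 1.22.

B: Does H4 travel with much charge?

A: The calculation gives a charge of 0.15 e on H4 at the reactant end of the path and then a charge of 0.19 e on H4 at the transition state.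

B: Now the energies. What is the convention?

A: It is this: unless something else is named, an energy here is an electronic energy at ωB97M-V/def2-TZVP on geometries from B3LYP-D3(BJ)/def2-SVP in the gas phase, and a barrier is counted from the minimum at the reactant end of the path. The calculation gives a barrier of 63.4 kcal/mol in electronic energy above the minimum at the reactant end of the path at ωB97M-V/def2-TZVP//B3LYP-D3(BJ)/def2-SVP in the gas phase. For the whole step it gives a reaction energy of 59.9 kcal/mol in electronic energy between the minima at the two ends of the path at ωB97M-V/def2-TZVP//B3LYP-D3(BJ)/def2-SVP in the gas phase.

B: Take the guesses one at a time. The height of the climb?

A: On the barrier, the blind forecast of 72.0 kcal/mol for the barrier in electronic energy above the minimum at the reactant end of the path at ωB97M-V/def2-TZVP//B3LYP-D3(BJ)/def2-SVP in the gas phase came out 8.6 kcal/mol too high.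

B: The new bond to H4?

A: On that length, the blind forecast of 1.28 Å for C8-H4 at the transition state came out 0.07 Å too long, which counts as a hit.

B: The old one?

A: There, the forecast of 1.42 Å for C4-H4 came out 0.12 Å too short, which counts as a hit.

B: And the place of the saddle point along the path?

A: On that point, the blind forecast that the transition state would be late holds: this is a late transition state.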